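`FC(F)(F)[C:8]1=[CH:5][C@@H:2](C2CC2)[O:6]1>>FC(F)(F)[C:8](/[CH:5]=[CH:2]/C1CC1)=[O:6]`

`N#Cc1ccc([C@H:2]2[CH:5]=[C:8](C(F)(F)F)[O:6]2)cc1>>N#Cc1ccc(/[CH:2]=[CH:5]/[C:8](C(F)(F)F)=[O:6])cc1`

The two reactions shown share their class: either one, taken from left to right as drawn, is a four-electron ring opening of a 2H-oxete.

The two reactions differ at one position, the group on C2: a cyclopropyl group in the cyclopropyl member, a 4-cyanophenyl group in the 4-cyanophenyl member. On the left-hand side of each reaction stands a four-membered ring of one oxygen and three carbons. Its atoms are C2, C5, C8 and O6: O6 is bonded to both C2 and C8, a double bond joins C8 and C5, and C8 carries a trifluoromethyl group. On the right-hand side stands an open chain: C8 is now a carbonyl carbon with O6 as its oxygen, and C5 and C2 are joined by a double bond, drawn trans. The same changes apply to both members. O6-C2 breaks, and the ring is gone with it. O6-C8 rises to a double bond. C5-C2 rises to a double bond. C8-C5 drops to a single bond. The right-hand side joins no pair of atoms that the left-hand side leaves unbonded. The changed group sits directly on an atom whose bonds change, on both sides of the arrow: on C2 as a ring member on the left, and on C2 as an end of the chain's carbon-carbon double bond on the right. In the 4-cyanophenyl member, a carbon of the benzene ring is the atom bonded to C2, and the cyano group stands further off, at the opposite ring position. In the cyclopropyl member, a carbon of the three-membered ring is bonded to C2.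

Neither the kind of energy nor the level changes: each number is an electronic reaction energy at B3LYP-D3(BJ)/def2-SVP; for both members the reaction energy is taken between the reactant and the product, each at its lowest located minimum, right-hand side less left-hand side; reactants and products keep their gas-phase structures, and the solvent model is applied to these in a single-point calculation; lower means more negative or less positive, and a lower member is named only where the two differ by more than 1.0 kcal/mol.

In the gas phase, -30.8 kcal/mol is computed as the reaction energy of the cyclopropyl member, -32.5 kcal/mol as that of the 4-cyanophenyl member; the 4-cyanophenyl member's reaction energy is the lower of the two, by 1.7 kcal/mol.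

The reaction energies in a conductor-like polarizable continuum model of acetonitrile are -32.1 kcal/mol (the cyclopropyl member) and -33.5 kcal/mol (the 4-cyanophenyl member), so that the 4-cyanophenyl member lies 1.4 kcal/mol lower.

Subtracting the cyclopropyl member's reaction energy from the 4-cyanophenyl member's gives the energy of a formal exchange: the 4-cyanophenyl member's reaction forwards, the cyclopropyl member's backwards.

Putting the conductor-like model of acetonitrile in place of the gas phase shifts the cyclopropyl member's reaction energy by -1.3 kcal/mol and the 4-cyanophenyl member's by -1.0 kcal/mol; the difference between the two changes by 0.3 kcal/mol, from -1.7 kcal/mol to -1.4 kcal/mol.

In this class, where 368 pairs of 264 reactions are counted, a pair's difference changes by a median of 0.6 kcal/mol, against 1.0 kcal/mol for a reaction energy alone, both as sizes; in eight pairs out of ten the change is 1.1 kcal/mol or less; for the 303 pairs that can be ranked in the gas phase, the ranking in the conductor-like model of acetonitrile is the same in 289, reversed in none and too close to call in 14; this pair is part of that count.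

If the pair is a new one of this class, carry the difference in the gas phase over unchanged; eight times out of ten the difference in the conductor-like model of acetonitrile lies within 1.1 kcal/mol of that; in 289 of the 303 ranked pairs the lower member stays the same; one reaction energy alone shifts by 1.0 kcal/mol in the median, more than the 0.6 kcal/mol of a difference but short of double; the accuracy of the continuum model is not what these counts test.

Carried over unchanged, this pair's difference would be off by 0.3 kcal/mol, within the 1.1 kcal/mol allowed; the ranking is the same both times: the 4-cyanophenyl member lies lower in the gas phase and in the conductor-like model of acetonitrile.

How often such an estimate holds was counted on some computed cases of the class; for further cases it may hold less often.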